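I start from the drawing: `[CH:4]#[N+:3][CH2-:1].C[C:2](C)=[CH:9]OC(F)(F)F>>C[C:2]1(C)[CH2:1][N:3]=[CH:4][C@H:9]1OC(F)(F)F`. The forecaster reasoned that C1 should be the carbanion-like end of the three-atom chain and that C4 should be its electrophilic end, but this is probably mistaken, since in such a dipole the nitrile carbon, C4, is usually the nucleophilic end. The step drawn here, read from left to right, is a 1,3-dipolar cycloaddition of a nitrile ylide to an alkene. Partner A is `[CH:4]#[N+:3][CH2-:1]`, which bears C1, N3 and C4, and partner B is `C[C:2](C)=[CH:9]OC(F)(F)F`, which bears C2 and C9.

I read the structures before anything else. Partner A has a nitrogen in the middle, N3, with a methylene end at C1 and a single hydrogen on C4. Partner B has a double bond between C2 and C9. C2 bears two methyl groups, and C9 bears the trifluoromethoxy group. Two bonds must form: C4-C9 and C1-C2. The product is a ring of five atoms with one carbon-nitrogen double bond.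

Now the height of the barrier. The forecaster reasoned that the oxygen would make the alkene electron-rich. It thought that a dipole of this kind should prefer an electron-poor partner, and it judged the pair a poor electronic match. The two methyl groups were thought to add a further cost to forming C1-C2. The forecaster assumed that joining two molecules in the gas phase would add an entropic penalty to the free energy. It concluded that all of these costs would raise the barrier.

Next, the lengths. The forecaster expected C4 to reach C9 with the shorter forming bond, at the carbon it judged the more open one. It reasoned that C1-C2 would stay long, reaching toward the dimethyl carbon. Last, the look of the transition state. The forecaster reasoned that a strongly exergonic step should have a saddle point resembling its reactants. It expected long forming bonds and an early transition state.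

Now I stop expecting and turn to the calculation. Here the level is B3LYP-D3(BJ)/def2-TZVP//B3LYP-D3(BJ)/def2-SVP in the gas phase, energies are told in free energy (harmonic, 1 M) and a barrier is measured from the separated molecules, save where something else is named.

I take the end point of the step to begin with. Going from one side to the other, the calculation gives a -43.8 kcal/mol reaction energy in free energy (harmonic, 1 M) between the separate, relaxed molecules of the two sides at B3LYP-D3(BJ)/def2-TZVP//B3LYP-D3(BJ)/def2-SVP in the gas phase.

How high is the pass? I write down a 23.2 kcal/mol barrier in free energy (harmonic, 1 M) above the separated molecules at B3LYP-D3(BJ)/def2-TZVP//B3LYP-D3(BJ)/def2-SVP in the gas phase. The blind forecast of 21.0 kcal/mol for the barrier in free energy (harmonic, 1 M) above the separated molecules at B3LYP-D3(BJ)/def2-TZVP//B3LYP-D3(BJ)/def2-SVP in the gas phase proved 2.2 kcal/mol too low.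

On to the geometry of the saddle point, one bond at a time. The optimised structure has C4-C9 at 2.36 Å at the transition state. The forecast of 2.20 Å for C4-C9 proved 0.16 Å too short.

I move to the second forming bond. Here the structure has C1-C2 at 2.45 Å. The forecast of 2.55 Å for C1-C2 proved 0.10 Å too long, which counts as a hit.

For scale, I note the finished ring, with C4-C9 at 1.52 Å at the product end of the path and C1-C2 at 1.56 Å.

What about the electrons? By bond order is meant the Wiberg bond order in the IAO basis, by charge the IAO charge, at B3LYP-D3(BJ)/def2-SVP. The bond order of C4-C9 at the transition state, 0.26, and that of C1-C2, 0.25, are about the same. The bonds of the two reactants are still in the picture, with a C9-C2 bond order of 1.59 at the transition state and an N3-C1 bond order of 1.44. Between the two molecules, partner A has given up 0.11 e of charge at the transition state, and partner B has taken up 0.11 e of charge at the transition state.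

How far have the forming bonds come? On average the two forming bonds stand at 26% of their change in bond order at the transition state. The path runs in one stage. The structure carries a synchronicity of 0.99 at the transition state. The blind forecast that the transition state would be early holds: the saddle point is early. For steps of this kind the more reliable ωB97M-V/def2-TZVP puts the reaction energy about 12 kcal/mol lower than B3LYP-D3(BJ)/def2-TZVP does, which would make it about -56 kcal/mol in free energy for this step.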